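Look at the reactant, `[CH2:7]=[CH:6][C@@H:5]([O:1][C:3]#[N:8])c1ccccn1`, and read off what sits where. C5 is the busy carbon: it carries a pyridine ring, a vinyl group made of C6 and C7, and the oxygen O1 of a cyanate group. O1 is bonded to C3, and C3 is drawn with a triple bond to the terminal nitrogen N8. Now the product, `[O:1]=[C:3]=[N:8][CH2:7]/[CH:6]=[CH:5]\c1ccccn1`. The nitrogen is attached to C7, the double bond stands between C5 and C6 next to the pyridine ring, and the oxygen has become the outer end of an isocyanate group.

Which bonds must change? N8-C7 forms. O1-C5 breaks. C5-C6 rises to a double bond, and C6-C7 drops to a single bond. Within the cyanate, C3-O1 rises to a double bond, while N8-C3 goes from the drawn triple bond to a double one. Count the atoms involved, O1, C3, N8, C7, C6 and C5, and you see that they close a ring of six atoms at the transition state.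

What would you say from the drawings alone? A forecaster who saw only the structures reasoned that the pyridine ring on C5 should steady whatever charge or radical character develops there as the bond to oxygen stretches. It thought that the departing cyanate could spread its negative charge over oxygen, carbon and nitrogen. The forecaster concluded that the oxygen-carbon bond would change ahead of the nitrogen-carbon bond, within a single stage through one transition state. The forecaster argued that the isocyanate and the newly conjugated double bond should make the step exothermic, so that the transition state would come early. The barrier was expected to be kept down by the well-aligned ring of six and by the ring substituent on C5.

Now walk along the path. Two conventions come along: the charges are IAO charges and the bond orders are of Wiberg's kind, in the IAO basis; and unless something else is named, an energy here is an electronic energy at B3LYP-D3(BJ)/def2-SVP in the gas phase, and a barrier is counted from the minimum at the reactant end of the path.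

Where is the top of the hill, and what do the two sigma bonds look like there? In the calculation, at 34% of the stretch of the path in which the bonds change the electronic energy at B3LYP-D3(BJ)/def2-SVP in the gas phase is 9.8 kcal/mol above the minimum at the reactant end of the path, with N8-C7 at 2.63 Å (bond order 0.12), O1-C5 at 2.00 Å (0.35). Now go on toward the product end and look at the same two distances again: at 97% of that stretch the energy is -21.5 kcal/mol, with N8-C7 at 1.55 Å (bond order 0.87), O1-C5 at 2.71 Å (0.01).

Do the two bonds move in a definite sequence? The blind forecast that O1-C5 would change before N8-C7 along the path holds: along the path N8-C7 lags behind O1-C5. On the position of the saddle point, the forecast that the transition state would be early holds: judged by how far the bond changes have come, the transition state is early. And the number of stages? The forecast that the path would run in one stage holds: along the path the bonds change in one stage.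

How high is the climb? The path's own level yields a barrier of 9.8 kcal/mol in electronic energy above the minimum at the reactant end of the path at B3LYP-D3(BJ)/def2-SVP in the gas phase. A single-point energy on the same geometries brings a barrier of 16.1 kcal/mol in electronic energy above the minimum at the reactant end of the path at ωB97M-V/def2-TZVP//B3LYP-D3(BJ)/def2-SVP in the gas phase. As for the height, the blind forecast of 22.0 kcal/mol for the barrier in electronic energy above the minimum at the reactant end of the path at B3LYP-D3(BJ)/def2-SVP in the gas phase came out 12.2 kcal/mol too high.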